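For the reaction `CO[C:8]1=[CH:1][C:5](=O)[C@H:2]1C(F)F>>CO/[C:8]([CH:1]=[C:5]=O)=[CH:2]\C(F)F`, state which bonds change and how high the barrier is.

C8 carries the methoxy group and is joined by the ring double bond to C1, which bears one hydrogen. C5 is the carbonyl carbon, bonded to C1 and to C2. C2 is the saturated ring carbon: it bears one hydrogen and the difluoromethyl group, and its bond to C8 closes the ring. C8, C1, C5 and C2 thus form a ring of four atoms, a cyclobutenone, with C2 as its one stereocentre.

The product side holds the same atoms and no ring. C5 stands doubly bonded to its oxygen and doubly bonded to C1, a ketene unit, and C1 still bears its hydrogen. C8 still carries the methoxy group, now beside a double bond to C2, and C2 still bears its hydrogen and the difluoromethyl group. The stereocentre at C2 is gone.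

Setting the two sides against each other settles the question of the bonds. C5-C2 breaks, and this is the one bond that breaks; none forms, and no hydrogen moves. The rest is valence bookkeeping around the ring. C5 gives up its bond to C2 and needs a new one: C5-C1 rises to a double bond. C1 can then keep four bonds only if C1-C8 drops to a single bond. C8 is now short of one bond, and C8-C2 rises to a double bond, which also restores four bonds at C2.

The two structures are one step apart, joined by one saddle point. What remains is the height of that saddle point.

No structure was relaxed in a solvent: each number there rests on single points at the gas-phase geometries and is set against the gas phase; energies are electronic, at B3LYP-D3(BJ)/def2-SVP, the barrier counted from the minimum at the reactant end of the path; 0.5 kcal/mol or less counts as about the same.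

In the calculation the ring opening has a barrier of 22.4 kcal/mol in the gas phase.

For acetonitrile, the conductor-like model raises the barrier by 1.5 kcal/mol; SMD raises it by 1.9 kcal/mol.

For toluene, the conductor-like model raises the barrier by 0.8 kcal/mol; SMD raises it by 1.3 kcal/mol.

Acetonitrile leaves the barrier 0.7 kcal/mol above where toluene leaves it, both in the conductor-like model.

By charge is meant the IAO charge.

The labelled atoms are C8, C1, C5 and C2, the ring atoms of the reactant as drawn: at them C5-C2 breaks, C5-C1 rises to a double bond, C8-C2 rises to a double bond, and C1-C8 drops to a single bond.

Signs aside, the labelled atoms bear 0.24 e more charge at the transition state than at the reactant end of the path.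

In every 100 steps computed alike whose labelled atoms bear over 0.10 e more charge, signs aside, at the transition state, acetonitrile in the conductor-like model lowers the barrier in 64, raises it in 16 and leaves it about the same in 20: this step belongs to the 16 with the higher barrier; in SMD acetonitrile raises this step's barrier.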